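The bonds to break and remake in `C[C@@H:2]1[CH:5]=[C:7](Cl)[O:3]1>>C/[CH:2]=[CH:5]/[C:7](Cl)=[O:3]` are O3-C2, O3-C7, C5-C2 and C7-C5. The step drawn here, read from left to right, is a four-electron ring opening of a 2H-oxete.

Start with the reactant, `C[C@@H:2]1[CH:5]=[C:7](Cl)[O:3]1`. Its ring has four atoms: going round, O3, C2, C5, C7, and back to O3. O3 is the one ring oxygen, singly bonded to both C2 and C7. The one double bond in the ring joins C5 and C7. C2 is the saturated ring carbon: it carries a methyl group and a hydrogen, and it is a stereocentre as drawn. C5 carries a hydrogen and nothing else beyond its ring bonds. C7 carries the chlorine, so this carbon is bonded to chlorine and to O3 on top of its double bond to C5.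

Now the changes. O3-C2 breaks, and that opens the ring. O3-C7 rises to a double bond. C5-C2 rises to a double bond. C7-C5 drops to a single bond. Of the four bonds, one is lost outright, and the other three stay between the same atoms and change order. No bond forms between atoms that were unbonded in the reactant, and nothing enters or leaves, so reactant and product are isomers. The bonds to chlorine and to the methyl group stay as they are.

What is new in the product, `C/[CH:2]=[CH:5]/[C:7](=[O:3])Cl`: an open chain ending in an acid chloride, with a carbonyl at C7 and an alkene drawn trans at C2 and C5, its stereocentre gone.

Both barriers are electronic energies in the gas phase, counted from the reactant at its lowest located minimum, on geometries from B3LYP-D3(BJ)/def2-SVP. This step's barrier reads 19.7 kcal/mol at B3LYP/def2-SVP and 19.4 kcal/mol at B3LYP-D3(BJ)/def2-SVP, a move by -0.3 kcal/mol. Its class, 206 steps computed alike, has a median of -0.5 kcal/mol for that change, with eight of ten from -0.9 kcal/mol to 0.0 kcal/mol: this step lies inside that span. Between B3LYP/def2-SVP and B3LYP-D3(BJ)/def2-SVP the class's median move is small, -0.5 kcal/mol: on a next step of this class computed alike it is the allowance that counts: 0.5 kcal/mol around the barrier at B3LYP/def2-SVP with the median added, as in eight of ten or more of these steps. On this step itself 19.7 kcal/mol with the median added gives 19.2 kcal/mol, 0.2 kcal/mol from the 19.4 kcal/mol at B3LYP-D3(BJ)/def2-SVP: within that allowance.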